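For the step in which methanol and acetamide join into one molecule, which bonds change, how high is the barrier, and what is to be allowed for on a next step of the same class?

As drawn in `O[CH3:1].C[C:9](N)=[O:5]>>C[C:9](N)([OH:5])[CH2:1]O`, C1 carries a hydroxyl group, two further hydrogens and H1, and C9 carries a methyl group, an amino group and the double bond to O5. A class means here the same pattern of bonds that form, break or change their order, between the same elements; its members are steps of two public data sets, computed anew.

Methanol, `[CH3:1]O`, is a one-carbon alcohol, and C1 is its carbon. Acetamide, `C[C:9](N)=[O:5]`, is the amide of acetic acid, with C9 as its carbonyl carbon and O5 as its carbonyl oxygen. No atom in either molecule bears a formal charge as drawn. The hydroxyl oxygen of methanol and the amino nitrogen of acetamide carry no bond that changes in this step. The carbon of methanol, and not its oxygen, is the atom that bonds to C9.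

Two bonds form and one breaks. C1-C9 forms and joins the two molecules. C1-H1 breaks, which takes H1 off the carbon of methanol, and H1-O5 forms, which places the same hydrogen on the carbonyl oxygen. C9-O5 drops to a single bond. At the saddle point, C1, H1, O5 and C9 form a ring of four atoms.

The product, `C[C:9](N)([OH:5])[CH2:1]O`, is new in its carbon-carbon bond and its second hydroxyl group: C9 now bears a methyl group, an amino group, the hydroxyl group of O5 and the hydroxymethyl group built on C1, and C1 bears its original hydroxyl group, two hydrogens and C9.

Electronic energies in the gas phase, barriers from the separated molecules; both levels on geometries from B3LYP-D3(BJ)/def2-SVP. 0.0 kcal/mol: by so much this step's barrier moves from M06-2X/def2-TZVP, 78.8 kcal/mol, to ωB97M-V/def2-TZVP, 78.8 kcal/mol. Its class, 89 steps computed alike, has a median of +0.6 kcal/mol for that change, with eight of ten from -0.9 kcal/mol to +1.2 kcal/mol: this step lies inside that span. Add the class's median to a barrier at M06-2X/def2-TZVP: in eight of ten or more of these steps the sum lay within 1.5 kcal/mol of the barrier at ωB97M-V/def2-TZVP; on a next step of the class allow for as much. For this step too the sum came within the allowance: 79.4 kcal/mol, 0.6 kcal/mol from its barrier at ωB97M-V/def2-TZVP; with nothing added the two barriers lie 0.0 kcal/mol apart; this step is itself among the 89 steps counted.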